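`COC(=O)C[N+:2]([BH3-:6])=[C:4](C)C>>COC(=O)C[N:2]([BH2:6])[CH:4](C)C`

`C[C:4](C)=[N+:2](C1CC1)[BH3-:6]>>C[CH:4](C)[N:2](C1CC1)[BH2:6]`

The pair shown is made of two reactions of a single class: each time, from left to right as drawn, a hydride shift from boron to carbon in the Lewis adduct of a borane and an imine.

One group is changed between the two structures: the (methoxycarbonyl)methyl member carries a methylene with an ester group on N2, and the cyclopropyl member carries a cyclopropyl ring on N2. On the left-hand side of each reaction stands the adduct. There N2 has a formal positive charge and a double bond to C4, which bears two methyl groups, and B6, with a formal negative charge, is bonded to N2 and holds three hydrogens, H6 among them. On the right-hand side stands a neutral molecule: B6 holds two hydrogens, and C4 holds the former H6. The right-hand side has the new bond H6-C4, and B6-H6 is gone. C4-N2 drops to a single bond. All of this is the same in both members. The changed group sits on N2 on both sides, so it stands on an atom whose bonds change and next to C4 and B6. In the cyclopropyl member, one ring carbon is the atom bonded to N2. In the (methoxycarbonyl)methyl member, the methylene is bonded to N2, and the ester group stands one carbon further off.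

In the solvent model no structure is relaxed again: reactants and products stand as optimised in the gas phase; the four reaction energies are electronic energies, computed at B3LYP-D3(BJ)/def2-SVP; which member has the lower, that is the more negative, reaction energy is said only for differences above 1.0 kcal/mol; either member's reaction energy is a difference between the reactant and the product, each at its lowest located minimum: right-hand side less left-hand side.

The (methoxycarbonyl)methyl member has a reaction energy of -23.8 kcal/mol in the gas phase, the cyclopropyl member one of -24.1 kcal/mol; the two differ by 0.3 kcal/mol: too close to call.

The (methoxycarbonyl)methyl member's reaction energy in a conductor-like polarizable continuum model of acetonitrile amounts to -17.8 kcal/mol, the cyclopropyl member's to -16.7 kcal/mol; the difference comes to 1.1 kcal/mol, and the lower value belongs to the (methoxycarbonyl)methyl member.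

The cyclopropyl member's reaction energy less the (methoxycarbonyl)methyl member's equals the energy of an exchange on paper, in which the cyclopropyl member's reaction runs forwards and the (methoxycarbonyl)methyl member's backwards.

From the gas phase to the conductor-like model of acetonitrile, +6.0 kcal/mol is the shift of the (methoxycarbonyl)methyl member's reaction energy and +7.4 kcal/mol that of the cyclopropyl member's; that takes the difference from -0.3 kcal/mol to +1.1 kcal/mol: a change of 1.4 kcal/mol.

Within the class (130 counted pairs from 95 reactions), a pair's difference changes by a median of 0.6 kcal/mol, against 5.9 kcal/mol for a reaction energy alone, both as sizes; in eight pairs out of ten the change is 1.0 kcal/mol or less; for the 86 pairs that can be ranked in the gas phase, the ranking in the conductor-like model of acetonitrile is the same in 75, reversed in none and too close to call in 11; this pair is one of the pairs counted for the class.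

For a pair of the class that was not counted, take the difference as it stands in the gas phase and use that value in the conductor-like model of acetonitrile: eight pairs out of ten stay within 1.0 kcal/mol; the lower member stays the lower in 75 of 86 pairs that can be ranked; one reaction energy alone shifts by 5.9 kcal/mol in the median, at least double the 0.6 kcal/mol of a difference; what is measured is the change of medium, not the error of the continuum model.

This pair's own difference changes by 1.4 kcal/mol between the two settings, outside the rule's 1.0 kcal/mol; in the gas phase no lower member can be named, while in the conductor-like model of acetonitrile the (methoxycarbonyl)methyl member lies lower.

How often such an estimate holds was counted on some computed cases of the class; for further cases it may hold less often.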